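`Fc1ccccc1[C:3]1=[C:9](Cl)[C:7](=[O:4])[C:10](=[O:6])[O:1]1>>[O+:6]#[C-:10].Fc1ccccc1[C:3](=[O:1])[C:9](Cl)=[C:7]=[O:4]`

`Fc1ccc([C:3]2=[C:9](Cl)[C:7](=[O:4])[C:10](=[O:6])[O:1]2)cc1>>[O+:6]#[C-:10].Fc1ccc([C:3](=[O:1])[C:9](Cl)=[C:7]=[O:4])cc1`

The two reactions shown share their class: either one, taken from left to right as drawn, is a loss of carbon monoxide from a furan-2,3-dione to an alpha-oxoketene.

Both members share one pattern of change: a single molecule on the left-hand side, two molecules on the right-hand side, and the same labelled atoms in the same roles. On the left stands a five-membered ring carrying two adjacent carbonyl groups, a chlorine and the fluorophenyl group. The ring runs O1, C3, C9, C7, C10 and back to O1, with O4 on C7 and O6 on C10. On the right stand carbon monoxide, made of C10 and O6, and the open-chain alpha-oxoketene, in which the fluorophenyl group sits on the ketone carbon C3 and the ketene runs from C9 through C7 to O4. Two bonds are gone on the right: O1-C10 and C10-C7. No pair of atoms is bonded on the right that stands unbonded on the left. Bonds between atoms already joined differ: O1-C3 rises to a double bond, C7-C9 rises to a double bond, C9-C3 drops to a single bond, and C10-O6, double on the left, is triple on the right. The group changed is the fluorophenyl group, through the place of its fluorine. In the 2-fluorophenyl member the fluorine stands on the ring carbon next to the one bonded to C3; in the 4-fluorophenyl member it stands on the ring carbon opposite that one. On both sides the phenyl ring is bonded directly to C3, an atom whose bonds change, and the fluorine lies further off.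

Lower means further towards the negative; at 1.0 kcal/mol or less apart, two reaction energies are too close to call; the structures of reactants and products were optimised once, at B3LYP-D3(BJ)/def2-SVP, and their harmonic frequencies come from that level too; right-hand side less left-hand side, taken between the separate, relaxed molecules of the two sides: that is either member's reaction energy; what is compared throughout is the reaction energy at B3LYP-D3(BJ)/def2-SVP in the gas phase; the zero-point-corrected energy of a molecule is its electronic energy together with what its harmonic vibrations hold at absolute zero.

The 2-fluorophenyl member has a reaction energy of 26.3 kcal/mol in electronic energy, the 4-fluorophenyl member one of 29.0 kcal/mol; the difference comes to 2.7 kcal/mol, and the lower value belongs to the 2-fluorophenyl member.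

In the zero-point-corrected energy, 22.2 kcal/mol is computed as the reaction energy of the 2-fluorophenyl member, 24.8 kcal/mol as that of the 4-fluorophenyl member: a difference of 2.6 kcal/mol, and the 2-fluorophenyl member lies lower.

Subtracting the 2-fluorophenyl member's reaction energy from the 4-fluorophenyl member's gives the energy of a formal exchange: the 4-fluorophenyl member's reaction forwards, the 2-fluorophenyl member's backwards.

As the kind of energy changes, the 2-fluorophenyl member's reaction energy shifts by -4.1 kcal/mol, the 4-fluorophenyl member's by -4.2 kcal/mol; that takes the difference from +2.7 kcal/mol to +2.6 kcal/mol: a change of 0.1 kcal/mol.

For this class the count runs over 341 pairs, which draw on 235 reactions: signs aside, the median is 4.3 kcal/mol for a reaction energy's shift and 0.1 kcal/mol for a difference's change, and 0.2 kcal/mol bounds the change in eight pairs out of ten; a lower member can be named in electronic energy in 196 pairs: in the zero-point-corrected energy the same member is lower in 193, the other in none, and the call is too close in 3; this pair was itself counted.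

On a further pair from this class, take the difference in the zero-point-corrected energy to be its value in electronic energy: within 0.2 kcal/mol of that value eight times out of ten; the ranking is kept in 193 of 196 ranked pairs; single reaction energies are shifted at least twice as much, 4.3 kcal/mol against 0.1 kcal/mol in the median; what is measured is the change of the kind of energy, not the error of the harmonic treatment.

Carried over unchanged, this pair's difference would be off by 0.1 kcal/mol, within the 0.2 kcal/mol allowed; in electronic energy as in the zero-point-corrected energy, the lower reaction energy belongs to the 2-fluorophenyl member.

How often such an estimate holds was counted on some computed cases of the class; for further cases it may hold less often.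

With the geometries unchanged, a better level, ωB97M-V/def2-TZVP, gives electronic reaction energies of +18.5 kcal/mol for the 2-fluorophenyl member and +20.5 kcal/mol for the 4-fluorophenyl member.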